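The forecaster could see the drawn structures, the bonds that change, the level and the medium; it could see no number from the calculation. The step as drawn is `C/[N:3]=[C:9](C(F)F)/[CH:2]=[CH:8]\[O:7][SiH:5](C)C>>C[N:3](/[C:9](C(F)F)=[CH:2]\[CH:8]=[O:7])[SiH:5](C)C`. As drawn, from left to right, this step is a 1,5-shift of a silyl group from oxygen to nitrogen.

What can anyone read off this drawing? N3 carries a methyl group and is double-bonded to C9, and C9 carries the difluoromethyl group. A double bond between C2 and C8 leads on to O7, and O7 bears Si5, which carries two methyl groups and a hydrogen. N3-Si5 forms and O7-Si5 breaks. C9-C2 rises to a double bond, C8-O7 rises to a double bond, N3-C9 drops to a single bond and C2-C8 drops to a single bond. The drawing leaves three things open: how high the barrier stands, how long the two bonds to silicon are at the transition state, and how far along the path that point lies.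

From these structures the forecaster pictured silicon bridging O7 and N3 and becoming five-coordinate. It reasoned that the migrating group would never come off entirely. What would the difluoromethyl group on C9 do? The forecaster expected it to draw electron density away from N3 and to make that nitrogen a poorer partner for silicon, which should raise the barrier somewhat. The forecaster argued that the step would trade a silicon-oxygen bond for a weaker silicon-nitrogen bond. It expected the product to lie above the reactant, and that should push the transition state toward the product side. So the forecaster guessed a late transition state. It expected N3-Si5 and O7-Si5 both to stay stretched beyond a normal single bond at that point. The forecaster concluded with one figure for the barrier and one for each of these two bonds.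

Now each of these has to be tested in turn. Is there a saddle point between the two ends at all? The optimised transition state has a single imaginary frequency of 94i cm-1.

Where does silicon stand at that point? On the oxygen side, the path opens with an O7-Si5 distance of 1.72 Å at the reactant end of the path, and the saddle point has an O7-Si5 distance of 1.85 Å at the transition state. The forecast of 2.02 Å for O7-Si5 came out 0.17 Å too long. Read back from the product end, the nitrogen side shows an N3-Si5 distance of 1.84 Å at the product end of the path, and the saddle point has an N3-Si5 distance of 2.06 Å at the transition state. The forecast of 2.12 Å for N3-Si5 came out 0.06 Å too long, which counts as a hit.

How high is the climb to this geometry? Unless something else is named, an energy here is an electronic energy at ωB97M-V/def2-TZVP on geometries from B3LYP-D3(BJ)/def2-SVP in the gas phase, and a barrier is counted from the minimum at the reactant end of the path. The calculation finds a barrier of 4.1 kcal/mol in electronic energy above the minimum at the reactant end of the path at ωB97M-V/def2-TZVP//B3LYP-D3(BJ)/def2-SVP in the gas phase. The blind forecast of 22.0 kcal/mol for the barrier in electronic energy above the minimum at the reactant end of the path at ωB97M-V/def2-TZVP//B3LYP-D3(BJ)/def2-SVP in the gas phase came out 17.9 kcal/mol too high. The path closes with a reaction energy of 0.9 kcal/mol in electronic energy between the minima at the two ends of the path at ωB97M-V/def2-TZVP//B3LYP-D3(BJ)/def2-SVP in the gas phase.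

The last question needs a measure of bonding that lengths alone cannot supply. By bond order is meant the Wiberg bond order in the IAO basis, by charge the IAO charge, at B3LYP-D3(BJ)/def2-SVP. The two bonds to silicon show an N3-Si5 bond order of 0.47 at the transition state and an O7-Si5 bond order of 0.50. Along the chain stand an N3-C9 bond order of 1.57 and a C9-C2 bond order of 1.26. Next to them come a C2-C8 bond order of 1.48 and a C8-O7 bond order of 1.34.

What do the atoms at the migrating centre carry? The charges start from Si5 with a charge of 1.14 e at the reactant end of the path and O7 with a charge of -0.53 e. Then come Si5 with a charge of 1.09 e at the transition state and O7 with a charge of -0.48 e.

How far has each bond to silicon come at the saddle point? N3-Si5 stands at 59% of its change in bond order, and O7-Si5 stands at 34% of its change in bond order. On average the two forming and breaking bonds stand at 47% of their change in bond order. The motion across the saddle point has its own measure: of the stretching of the two forming and breaking bonds in the imaginary mode, N3-Si5 makes up 67%. At the transition state, O7-Si5 is less advanced than N3-Si5. The blind forecast that the transition state would be late does not hold: this is a central transition state.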